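The question: starting from this allylic cyanate, which bonds change on the way to the isocyanate, where does the transition state lie, and in what order do the bonds change?

The answer starts at the reactant end of the path, with the reaction as drawn: `COC(=O)c1ccc([C@@H:5]([CH:7]=[CH2:4])[O:9][C:3]#[N:8])cc1>>COC(=O)c1ccc(/[CH:5]=[CH:7]\[CH2:4][N:8]=[C:3]=[O:9])cc1`. As drawn, from left to right, this step is a [3,3]-sigmatropic rearrangement of an allylic cyanate or thiocyanate to an isocyanate or isothiocyanate.

In the reactant, C5 carries a hydrogen, the benzene ring with the ester group at its opposite ring position, O9 and C7. C7 is doubly bonded to the terminal methylene carbon C4. O9 is joined on its other side to C3, and C3 is triply bonded to N8, so the six atoms N8, C3, O9, C5, C7 and C4 form an open chain with N8 and C4 at its two ends. In the product, N8 is bonded to C4, and C3 stands between N8 and O9 in the isocyanate group. C5 and C7 are now doubly bonded, and the benzene ring stays on C5.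

As drawn, the new bond N8-C4 forms and O9-C5 breaks. In the same step, C3-O9 rises to a double bond, C5-C7 rises to a double bond and C7-C4 drops to a single bond, while N8-C3 is drawn triple in the reactant and double in the product. At the transition state the reacting atoms form a ring of six atoms.

The drawing leaves open where that transition state lies and how the changes of these bonds are timed. The numbers that answer this need a convention: energies are given in electronic energy at B3LYP-D3(BJ)/def2-SVP in the gas phase, unless something else is named, and a barrier is counted from the minimum at the reactant end of the path. For the bonds, by bond order is meant the Wiberg bond order in the IAO basis, by charge the IAO charge.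

For O9-C5, the bond that breaks, and N8-C4, the bond that forms, the calculation finds that at 26% of the stretch of the path in which the bonds change the electronic energy at B3LYP-D3(BJ)/def2-SVP in the gas phase is 12.2 kcal/mol above the minimum at the reactant end of the path, with N8-C4 at 2.63 Å (bond order 0.11), O9-C5 at 1.98 Å (0.38).

Where does the transition state lie? The transition state lies at 30% of the stretch of the path in which the bonds change. How far have the bond changes come there? Judged by how far the bond changes have come at the transition state, 36% on average (under 40% early, over 60% late), the transition state is early; the per cent of the stretch says where it lies on the way, which is another measure.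

In the calculation, the climb to this transition state is a barrier in electronic energy above the minimum at the reactant end of the path at B3LYP-D3(BJ)/def2-SVP in the gas phase that comes to 12.2 kcal/mol. Beside it stands a barrier in electronic energy above the minimum at the reactant end of the path at ωB97M-V/def2-TZVP//B3LYP-D3(BJ)/def2-SVP in the gas phase that comes to 18.1 kcal/mol.

Do O9-C5 and N8-C4 change together or one after the other? Along the path O9-C5 changes before N8-C4. In numbers, O9-C5 is half changed at 24% of the stretch of the path in which the bonds change, and N8-C4 is half changed at 64% of that stretch. Along the path the bonds change in one stage.

Returning to N8-C4 and O9-C5, the calculation shows that at 99% of the stretch of the path in which the bonds change the electronic energy at B3LYP-D3(BJ)/def2-SVP in the gas phase is 19.9 kcal/mol below the minimum at the reactant end of the path, with N8-C4 at 1.51 Å (bond order 0.90), O9-C5 at 2.82 Å (0.01). The point at 99% of that stretch is not the path's end: its energy stands 12.4 kcal/mol above the minimum at the product end of the path. The step carries a -32.3 kcal/mol reaction energy in electronic energy between the minima at the two ends of the path at B3LYP-D3(BJ)/def2-SVP in the gas phase. This step's reaction energy is better taken from ωB97M-V/def2-TZVP, which on the same geometries gives -26.3 kcal/mol.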